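How high is the barrier of this step, and how can one saddle point carry several numbers?

Look at the drawing before any energy: `C[C:3](C)=[CH:10][N+](=O)[O-].CC(C)[C:4](=[O:1])[O:7][OH:8]>>C[C:3]1(C)[C@@H:10]([N+](=O)[O-])[O:8]1.CC(C)[C:4]([OH:1])=[O:7]`. C3 carries two methyl groups. C10 carries the nitro group and one hydrogen, and a double bond joins C3 to C10. In the other molecule, C4 carries an isopropyl group, the carbonyl oxygen O1 and the oxygen O7. O7 is joined to O8, and O8 carries H8. Reading across the arrow, C3-O8, C10-O8 and H8-O1 form, and O8-H8 and O8-O7 break. C3-C10 drops to a single bond, O7-C4 rises to a double bond, and C4-O1 drops to a single bond.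

As drawn, from left to right, this step is an epoxidation of an alkene by a peracid (the Prilezhaev reaction).

From the structures alone, one would expect some feel for the height. The forecaster reasoned that the peracid would attack the double bond as an electrophile. It expected the nitro group to deplete that bond and to add to the barrier of a typical alkene. The two methyl groups were expected to compensate in part. For the overall energy, the forecaster argued that the step should run downhill, with the weak oxygen-oxygen bond and a carbon-carbon pi bond traded for two carbon-oxygen sigma bonds. It expected the new ring and the nitro group to detract from that gain.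

Now we need a convention. The level is ωB97M-V/def2-TZVP//B3LYP-D3(BJ)/def2-SVP in the gas phase and the energies are given in electronic energy, unless something else is named; a barrier is counted from the separated molecules. For the climb, the calculation finds a 27.8 kcal/mol barrier in electronic energy above the separated molecules at ωB97M-V/def2-TZVP//B3LYP-D3(BJ)/def2-SVP in the gas phase. The blind forecast of 21.0 kcal/mol for the barrier in electronic energy above the separated molecules at ωB97M-V/def2-TZVP//B3LYP-D3(BJ)/def2-SVP in the gas phase was 6.8 kcal/mol too low.

So from where is the climb counted? The two partners also form a complex, and that minimum is a starting point of its own. Counting from there, the calculation arrives at a 33.8 kcal/mol barrier in electronic energy above the complex of the two partners at ωB97M-V/def2-TZVP//B3LYP-D3(BJ)/def2-SVP in the gas phase. Counted from the complex of the two partners the barrier in electronic energy at B3LYP-D3(BJ)/def2-SVP in the gas phase is 9.9 kcal/mol higher than counted from the separated molecules. The depth of the complex is no sharp number here: in a double-zeta basis close partners borrow each other's basis functions, and that lowers both the complex and the transition state by a few kcal/mol against the separated molecules.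

Next, return to the separated molecules as the zero, keep the geometries, and change only the method.

On the geometries optimised at B3LYP-D3(BJ)/def2-SVP, the saddle point's and those of the minima on both sides, the barrier in electronic energy above the separated molecules in the gas phase comes to 15.4 kcal/mol at B3LYP-D3(BJ)/def2-SVP, 18.1 kcal/mol at B3LYP-D3(BJ)/def2-TZVP, 30.0 kcal/mol at M06-2X/6-311+G(d,p), 25.9 kcal/mol at ωB97X-D/def2-SVP and 27.8 kcal/mol at ωB97M-V/def2-TZVP. Measured against the first of these, going from B3LYP-D3(BJ)/def2-SVP to B3LYP-D3(BJ)/def2-TZVP//B3LYP-D3(BJ)/def2-SVP, in electronic energy in the gas phase, raises the barrier, counted from the separated molecules, by 2.7 kcal/mol. Likewise, going from B3LYP-D3(BJ)/def2-SVP to ωB97X-D/def2-SVP//B3LYP-D3(BJ)/def2-SVP, in electronic energy in the gas phase, raises the barrier, counted from the separated molecules, by 10.5 kcal/mol. And going from B3LYP-D3(BJ)/def2-SVP to M06-2X/6-311+G(d,p)//B3LYP-D3(BJ)/def2-SVP, in electronic energy in the gas phase, raises the barrier, counted from the separated molecules, by 14.6 kcal/mol.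

Finally, consider where the step leads. The path ends with a -53.6 kcal/mol reaction energy in electronic energy between the minima at the two ends of the path at ωB97M-V/def2-TZVP//B3LYP-D3(BJ)/def2-SVP in the gas phase. The geometry's own method gives a -51.3 kcal/mol reaction energy in electronic energy between the minima at the two ends of the path at B3LYP-D3(BJ)/def2-SVP in the gas phase. The relaxed molecules show a -51.3 kcal/mol reaction energy in electronic energy between the separate, relaxed molecules of the two sides at ωB97M-V/def2-TZVP//B3LYP-D3(BJ)/def2-SVP in the gas phase. The blind forecast of -48.0 kcal/mol for the reaction energy in electronic energy between the separate, relaxed molecules of the two sides at ωB97M-V/def2-TZVP//B3LYP-D3(BJ)/def2-SVP in the gas phase was 3.3 kcal/mol too high.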